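Exam question: for the step `C[C@@:9]12C(C3CC3)=[CH:3][C@@H:10]([N:7]=[N:4]1)[N:8]=[N:1]2>>C[c:9]1c(C2CC2)[cH:3][cH:10][n:7][n:4]1.[N:8]#[N:1]`, which bonds change, where does the transition state lie, and how high is the barrier?

Answer: C9-N1 and N8-C10 have to break, and the drawing shows no new bond between atoms that were unbonded in the reactant. The reactant `C[C@:9]12[N:4]=[N:7][C@H:10]([CH:3]=C1C1CC1)[N:8]=[N:1]2` is bicyclic, with the bridgeheads C9, which carries the methyl group, and C10, which carries a hydrogen. Three bridges of two atoms each join them: N1-N8, N7-N4, and C3 with the carbon that bears the cyclopropyl group. Cutting C9-N1 and N8-C10 frees the N1-N8 bridge as `[N:8]#[N:1]`, so N1-N8, drawn double in the reactant, is drawn triple there. The remaining atoms stay as one ring of six: C9, N4, N7, C10, C3 and the carbon bearing the cyclopropyl group, in `C[c:9]1[n:4][n:7][cH:10][cH:3]c1C1CC1`. C9-N4, C10-N7 and C10-C3, each drawn single in the reactant, gain double-bond character in that ring. The methyl group stays on C9 and the cyclopropyl group stays on its carbon. The step drawn here, read from left to right, is a retro-Diels-Alder loss of dinitrogen from the bicyclic adduct of an azine and an alkyne.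

Three things are open: the position of the transition state, its height, and how the two breaking bonds share out their change in time. Both breaking bonds can be followed by length and bond order; the charges are IAO charges and the bond orders are of Wiberg's kind, in the IAO basis. Energies are given in electronic energy at B3LYP-D3(BJ)/def2-SVP in the gas phase, unless something else is named, and a barrier is counted from the minimum at the reactant end of the path.

The bonds to look at are C9-N1 and N8-C10: at 2% of the stretch of the path in which the bonds change the electronic energy at B3LYP-D3(BJ)/def2-SVP in the gas phase is 0.3 kcal/mol above the minimum at the reactant end of the path, with C9-N1 at 1.58 Å (bond order 0.83), N8-C10 at 1.57 Å (0.85). Where does the transition state lie? The transition state comes at 13% of the stretch of the path in which the bonds change. How high does it stand? The climb comes out as a 1.0 kcal/mol barrier in electronic energy above the minimum at the reactant end of the path at B3LYP-D3(BJ)/def2-SVP in the gas phase. Single-point energies on the same geometry give a 1.9 kcal/mol barrier in electronic energy above the minimum at the reactant end of the path at ωB97M-V/def2-TZVP//B3LYP-D3(BJ)/def2-SVP in the gas phase. How far have the bond changes come at that saddle point? Judged by how far the bond changes have come at the transition state, 22% on average (under 40% early, over 60% late), the transition state is early; the per cent of the stretch says where it lies on the way, which is another measure. Is either of the two breaking bonds ahead of the other there? At the transition state, C9-N1 and N8-C10 are about equally far along. And do C9-N1 and N8-C10 change together or one after the other? Along the path C9-N1 and N8-C10 change together. Where does each of them reach the midpoint of its change? C9-N1 reaches half of its change at 33% of the stretch of the path in which the bonds change, and N8-C10 reaches half of its change at 33% of that stretch. The path runs in one stage.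

Return to C9-N1 and N8-C10: at 95% of the stretch of the path in which the bonds change the electronic energy at B3LYP-D3(BJ)/def2-SVP in the gas phase is 43.0 kcal/mol below the minimum at the reactant end of the path, with C9-N1 at 2.39 Å (bond order 0.06), N8-C10 at 2.43 Å (0.06). The point at 95% of that stretch is not the path's end: its energy stands 19.4 kcal/mol above the minimum at the product end of the path. The calculation gives a -62.4 kcal/mol reaction energy in electronic energy between the minima at the two ends of the path at B3LYP-D3(BJ)/def2-SVP in the gas phase.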